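Start with the drawing and the groups on the reacting atoms: `C=[CH:6]C.[H]/N=[C:9](/C)[N:2](N)N>>[H]/N=[C:9](/C)[C:6](=C)C.N[NH:2]N`. This step is classed by the bonds that change in it: a carbon-carbon bond forms, a hydrogen-nitrogen bond forms, a carbon-hydrogen bond breaks and a carbon-nitrogen bond breaks; the other members are steps that start from two molecules, taken from a public data set and computed anew, that share this pattern. For the class it counts which bonds change and which of them share an atom, nothing else in the molecules; no member has more than 10 non-hydrogen atoms.

One molecule is propene, `C=[CH:6]C`. Its reacting carbon, C6, is the middle carbon of the three: it carries a methyl group, the hydrogen H6 and a double bond to a methylene end. The other molecule, `[H]/N=[C:9](/C)[N:2](N)N`, is built on C9. That carbon carries a methyl group, a double bond to a nitrogen that bears one hydrogen, and a single bond to N2. N2 is the middle atom of a chain of three nitrogens, and it bears two amino groups and no hydrogen. H6 changes partner: C6-H6 breaks and N2-H6 forms. C9 changes partner as well: N2-C9 breaks and C9-C6 forms. At the saddle point the reacting atoms C6, H6, N2 and C9 form a ring of four atoms. The new bond C9-C6 joins the two carbon skeletons in `[H]/N=[C:9](/C)[C:6](=C)C`, where C6 now bears C9 in the place of H6. The other product is `N[NH:2]N`, an open chain of three nitrogens in which N2 now bears the former H6 in the place of C9.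

In this class two molecules meet at the saddle point; level, geometries and harmonic frequencies: B3LYP-D3(BJ)/def2-SVP; ideal gases, 298.15 K, 1 atm each; barriers count from the separated molecules. Zero-point energy, thermal enthalpy and entropy all change on the way up; the first two changes, and minus the temperature times the third, make the electronic barrier a free energy of activation. The electronic barrier of this step, 73.8 kcal/mol, becomes 84.2 kcal/mol in free energy: the correction amounts to +10.4 kcal/mol. Two molecules become one unit at the saddle point, so free motion turns into vibration: the entropy term alone comes to +12.5 kcal/mol. +9.7 kcal/mol is the median correction over 130 of the class's steps, and +8.3 kcal/mol to +11.2 kcal/mol holds four in five of them; the step told here lies inside that range. Adding 9.7 kcal/mol to the electronic barrier of each of these steps gave the one in free energy to within 1.5 kcal/mol in at least four cases in five: the margin to keep. On this step the rule predicts 83.5 kcal/mol, the calculation finds 84.2 kcal/mol, 0.7 kcal/mol away, inside the margin.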